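In `C[Si](C)(C)C[C:2]([C:5](C)=[CH2:8])=[N+:7]=[N-:4]>>C[Si](C)(C)C[C:2]1=[C:5](C)[CH2:8][N:4]=[N:7]1`, C8-N4 has to form, C8-C5 drops to a single bond, C2-N7 drops to a single bond, and C5-C2 rises to a double bond. The step drawn here, read from left to right, is a 1,5-electrocyclisation of a vinyldiazo compound to a 3H-pyrazole. The reactant is a neutral molecule with a diazo group on C2: C2 is double-bonded to N7, which carries the formal positive charge, and N7 is double-bonded to the terminal N4, which carries the formal negative charge. C2 also bears a trimethylsilylmethyl group and is singly bonded to C5. C5 bears a methyl group and is double-bonded to C8, a methylene end with two hydrogens. The atoms C8, C5, C2, N7 and N4 make up an open chain, with C8 and N4 at its two ends. The product contains a new five-membered ring, closed by the C8-N4 bond. C8 is now a ring methylene bonded to N4, and the formal charges are gone. Barriers from the reactant at its lowest located minimum, in electronic energy, in the gas phase, on geometries optimised at B3LYP-D3(BJ)/def2-SVP. -3.7 kcal/mol: by so much this step's barrier moves from M06-2X/def2-TZVP, 28.3 kcal/mol, to ωB97M-V/def2-TZVP, 24.6 kcal/mol. That move has a median of -3.4 kcal/mol in its class (65 steps computed alike) and runs from -3.8 kcal/mol to -3.0 kcal/mol in eight of ten: this step lies inside that span. The barrier at ωB97M-V/def2-TZVP of a next step computed alike is estimated by its barrier at M06-2X/def2-TZVP with the class's median added, give or take 0.4 kcal/mol: it held in eight of ten or more of these steps. With nothing added this step's barriers at M06-2X/def2-TZVP and at ωB97M-V/def2-TZVP lie 3.7 kcal/mol apart; the sum with the median, 24.9 kcal/mol, is 0.3 kcal/mol off, within the allowance. This step is not among the 65 steps counted.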